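Question: for the endo addition of `C[CH:5]=[O:3]` to `CC[C:6]1=[CH:8][CH:7]=[CH:9]C1`, how high is the barrier, and how does the number depend on the level at which the energy is evaluated?

Two bonds have to be made, C6-C5 and C9-O3, and the drawn structures show no bond that is cut outright. C6 is the ring carbon that carries the ethyl group, and C9 is the other end of the chain C6, C8, C7, C9 in `CC[C:6]1=[CH:8][CH:7]=[CH:9]C1`. C5 and O3 are the carbonyl atoms of `C[CH:5]=[O:3]`. Inside the chain, C6-C8 drops to a single bond and C7-C9 drops to a single bond, while C8-C7 rises to a double bond. The carbonyl bond C5-O3 drops to a single bond. The outcome is the bridged ether `CC[C@@:6]12C[C@@H:9]([CH:7]=[CH:8]1)[O:3][C@H:5]2C`. At the saddle point the reacting atoms form a ring of six atoms, and its shape is endo. The saddle point and the minima on both sides were optimised at B3LYP-D3(BJ)/def2-SVP; every other level enters as a single point on those structures.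

What does it cost to reach this saddle point, and what does the step give back? On conventions, energies are given in electronic energy at B3LYP-D3(BJ)/def2-SVP in the gas phase, unless something else is named, and a barrier is counted from the separated molecules. The calculation finds a barrier of 17.9 kcal/mol in electronic energy above the separated molecules at B3LYP-D3(BJ)/def2-SVP in the gas phase. The balance of the step is a -8.2 kcal/mol reaction energy in electronic energy between the separate, relaxed molecules of the two sides at B3LYP-D3(BJ)/def2-SVP in the gas phase.

What do the other levels say? Start with the two that share a name. One of them yields a barrier of 18.2 kcal/mol in electronic energy above the separated molecules at M06-2X/6-31G(d)//B3LYP-D3(BJ)/def2-SVP in the gas phase. Here, set against B3LYP-D3(BJ)/def2-SVP, M06-2X/6-31G(d)//B3LYP-D3(BJ)/def2-SVP moves the barrier, counted from the separated molecules, by 0.3 kcal/mol, which counts as about the same, both in electronic energy in the gas phase. Its reaction energy comes out as a -15.5 kcal/mol reaction energy in electronic energy between the separate, relaxed molecules of the two sides at M06-2X/6-31G(d)//B3LYP-D3(BJ)/def2-SVP in the gas phase. Its companion returns a barrier of 22.0 kcal/mol in electronic energy above the separated molecules at M06-2X/def2-TZVP//B3LYP-D3(BJ)/def2-SVP in the gas phase. For this one, set against B3LYP-D3(BJ)/def2-SVP, M06-2X/def2-TZVP//B3LYP-D3(BJ)/def2-SVP raises the barrier, counted from the separated molecules, by 4.2 kcal/mol, both in electronic energy in the gas phase. The step then has a -9.7 kcal/mol reaction energy in electronic energy between the separate, relaxed molecules of the two sides at M06-2X/def2-TZVP//B3LYP-D3(BJ)/def2-SVP in the gas phase.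

Next come the two range-separated entries. Set against B3LYP-D3(BJ)/def2-SVP, ωB97X-D/6-311+G(d,p)//B3LYP-D3(BJ)/def2-SVP raises the barrier, counted from the separated molecules, by 4.2 kcal/mol, both in electronic energy in the gas phase. Set against B3LYP-D3(BJ)/def2-SVP, ωB97X-D/def2-TZVP//B3LYP-D3(BJ)/def2-SVP raises the barrier, counted from the separated molecules, by 5.8 kcal/mol, both in electronic energy in the gas phase.

One level remains, and it has a barrier of 17.7 kcal/mol in electronic energy above the separated molecules at PBE0-D3(BJ)/def2-TZVP//B3LYP-D3(BJ)/def2-SVP in the gas phase. As for its distance from the starting value, set against B3LYP-D3(BJ)/def2-SVP, PBE0-D3(BJ)/def2-TZVP//B3LYP-D3(BJ)/def2-SVP moves the barrier, counted from the separated molecules, by 0.1 kcal/mol, which counts as about the same, both in electronic energy in the gas phase.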